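`C[C:1](/[CH:3]=[N:6]/c1ccc(-c2ccoc2)cc1)=[N+:2]=[N-:4]`

The bonds to be made and broken, with N6-N4 as the new one, carry their atom labels in the reaction as drawn: `C[C:1](/[CH:3]=[N:6]/c1ccc(-c2ccoc2)cc1)=[N+:2]=[N-:4]>>C[c:1]1[cH:3][n:6](-c2ccc(-c3ccoc3)cc2)[n:4][n:2]1`.

The step drawn here, read from left to right, is a ring closure of an alpha-diazoimine to a 1,2,3-triazole.

What is the starting molecule? It is an open chain. C1 bears a methyl group and the diazo unit, in which N2 is bonded to C1 and N4 stands at the end, with a formal positive charge on N2 and a formal negative charge on N4. C1 is also bonded to C3, a carbon that bears one hydrogen and is double-bonded to N6. N6 bears a benzene ring, and that ring carries, para to N6, a furan ring bound through a carbon that is not next to the furan oxygen.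

Which atoms have to meet? The chain N4, N2, C1, C3, N6 has five atoms, so a bond between its two ends closes a five-membered ring.

Which other bonds change in the drawing? N6-C3 drops to a single bond. C3-C1 gains double-bond character, and C1-N2 drops to a single bond.

What is new in the product? The ring of `C[c:1]1[cH:3][n:6](-c2ccc(-c3ccoc3)cc2)[n:4][n:2]1` holds three nitrogens in a row, N2, N4 and N6. N6 now bears the benzene ring, C3 and N4, and neither N2 nor N4 carries a formal charge.

B3LYP-D3(BJ)/def2-SVP, gas phase, for energies, geometries and harmonic frequencies alike; in this class one molecule passes through the saddle point, and both barriers count from the minimum at the reactant end of the path.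

Zero-point energy is what a molecule's vibrations keep at absolute zero; a barrier takes in its change from starting point to saddle point.

For this step the calculation gives 6.6 kcal/mol in electronic energy and 6.4 kcal/mol with zero-point energy: its correction is -0.2 kcal/mol.

Four in five of 38 counted steps of the class show a correction from -0.3 kcal/mol to -0.1 kcal/mol, median -0.2 kcal/mol; this step's correction lies inside that range.

A margin of 0.1 kcal/mol around the electronic barrier less 0.2 kcal/mol took in at least four in five of these steps: keep it for a further step.

6.6 kcal/mol less 0.2 kcal/mol leaves 6.4 kcal/mol; computed: 6.4 kcal/mol; the gap, 0.0 kcal/mol, lies inside the margin.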